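`CCC[C:2]1=[CH:1][CH2:7][S:10](=O)(=O)[CH2:5][CH:4]=[C:9]1C`

C7-S10 and C5-S10 are the two bonds that have to break in this reaction: `CCC[C:2]1=[CH:1][CH2:7][S:10](=O)(=O)[CH2:5][CH:4]=[C:9]1C>>CCC/[C:2]([CH:1]=[CH2:7])=[C:9](\C)[CH:4]=[CH2:5].O=[S:10]=O`.

The step drawn here, read from left to right, is a cheletropic loss of sulfur dioxide from a 2,7-dihydrothiepine 1,1-dioxide to a hexa-1,3,5-triene whose middle double bond is cis along the chain. In the triene that forms, the chain runs cis through the middle double bond, so the two other groups on that bond, one of them a methyl group, stand cis to each other; whether the bond is labelled E or Z depends only on the priority ranks of its groups.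

What is the reactant? It is a seven-membered ring of six carbons and one sulfur, S10, which carries two oxo oxygens. The ring runs S10, C7, C1, C2, C9, C4, C5 and closes back on S10. The double bonds are drawn at C1-C2 and C9-C4, and the single bond C2-C9 joins them.

What sits at these atoms? C7 and C5 are methylene carbons, each bonded to S10. C1 and C4 each bear one hydrogen. C2 carries a propyl group, and C9 carries a methyl group.

What is new in the product? S10 leaves with its two oxygens, and the ring is open. C7-C1 and C4-C5 each rise to a double bond, which makes C7 and C5 the two methylene ends of the chain. C2-C9 rises to a double bond in the middle of the chain, and C1-C2 and C9-C4 each drop to a single bond.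

Measured from the reactant at its lowest located minimum, the two barriers share one level, B3LYP-D3(BJ)/def2-SVP in the gas phase, which also gave geometries and harmonic frequencies; in this class one molecule passes through the saddle point. Vibrations keep half a quantum each even at absolute zero: the zero-point energy; its change on the way to the saddle point goes into the barrier. For this step the calculation gives 24.1 kcal/mol in electronic energy and 21.1 kcal/mol with zero-point energy: its correction is -3.0 kcal/mol. 109 steps counted for the class: a median correction of -2.7 kcal/mol, four in five between -3.0 kcal/mol and -2.5 kcal/mol; this step's correction lies at the lower end of that range. On a further step of the class take 2.7 kcal/mol off the electronic barrier and keep a margin of 0.3 kcal/mol: that held in at least four of five counted steps. Here: 21.4 kcal/mol with the median correction, 21.1 kcal/mol by the calculation: 0.3 kcal/mol apart, inside the margin. This step's electronic barrier is better taken from ωB97M-V/def2-TZVP, which on the same geometries gives 40.8 kcal/mol.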